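Student: What happens when these two partners meet, which bonds are made, and how high is the barrier on the way?

Tutor: Let us begin with what the drawing itself tells us. The step is `[F:5][C:2][F:1].CCCC(C)(C)[C:4]#[CH:7]>>CCCC(C)(C)[C:4]1=[CH:7][C@:2]1([F:5])[F:1]`. On the left stands a carbene carbon, C2, and it carries two fluorine atoms, F1 and F5, and nothing else. Beside it stands the alkyne, whose triple bond joins C4 and C7. C7 is the terminal carbon and bears a hydrogen. C4 bears a quaternary carbon, and that carbon holds two methyl groups and a propyl chain. Two new bonds are drawn: C2-C7 forms and C2-C4 forms. Both fluorine atoms stay on C2. The triple bond between C4 and C7 is drawn double on the right. The drawn product holds a three-membered ring. The step drawn here, read from left to right, is an addition of a singlet carbene to an alkyne (a cyclopropene forms).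

Now follow a forecaster who saw only these structures. The forecaster reasoned that the fluorine lone pairs would feed the empty p orbital of C2. It thought this would leave the carbene a reluctant, electrophilic partner. The forecaster expected the alkyne to be only a modest source of electrons, and it expected a real barrier from that pairing. The forecaster reasoned that C4, with its alkyl group, would bear positive charge better than C7. It expected the carbene to lean toward C7, and it argued that C2-C7 would change before C2-C4. It expected one process with a single transition state and no intermediate. The forecaster judged that the transition state should come early, with the forming bonds still long.

Now to the calculation. What follows is electronic energy at B3LYP-D3(BJ)/def2-SVP in the gas phase, with each barrier counted from the complex of the two partners, wherever nothing else is named. Bond orders are Wiberg bond orders in the IAO basis. Take the distances from C2 to C7 and to C4: 1% of the way along the stretch of the path in which the bonds change, the electronic energy at B3LYP-D3(BJ)/def2-SVP in the gas phase lies 3.2 kcal/mol above the complex of the two partners; C2-C7 measures 2.85 Å (bond order 0.07), C2-C4 measures 2.60 Å (0.07). The same two bonds, C2-C7 and C2-C4, come next: 41% of the way along that stretch, the energy lies at 9.0 kcal/mol; C2-C7 measures 2.50 Å (bond order 0.35), C2-C4 measures 1.96 Å (0.40). The forecaster's guess that the carbene would lean toward C7 does not hold on this path: C2 lies closer to C4. The point at 41% of that stretch is not the path's end: its energy stands 62.7 kcal/mol above the minimum at the product end of the path. The whole path has a reaction energy that comes to -53.7 kcal/mol between the minima at the two ends of the path, in electronic energy at B3LYP-D3(BJ)/def2-SVP in the gas phase.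

Where does the transition state lie? 41% of the stretch of the path in which the bonds change lies before the transition state. The blind forecast that the transition state would be early holds: at the transition state the two forming bonds stand, on average, at 36% of their change in bond order; under 40% counts as early and over 60% as late, so it is early; the per cent of the stretch measures something else, the place on the way.

Do C2-C7 and C2-C4 change together or one after the other? The blind forecast that C2-C7 would change before C2-C4 along the path has the numbers leaning against it: they put C2-C4 ahead, though not by enough on every measure for a firm call. C2-C7 is half changed at 52% of the stretch of the path in which the bonds change, and C2-C4 is half changed at 46% of that stretch. On the shape of the path, the blind forecast that the path would run in one stage holds: the path has a single stage.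

How high is the barrier? One calculation gives a barrier that comes to 14.2 kcal/mol above the complex of the two partners, in electronic energy at ωB97M-V/def2-TZVP//B3LYP-D3(BJ)/def2-SVP in the gas phase. For the path itself there stands a barrier that comes to 9.0 kcal/mol above the complex of the two partners, in electronic energy at B3LYP-D3(BJ)/def2-SVP in the gas phase. The blind forecast of 14.0 kcal/mol for the barrier in electronic energy above the complex of the two partners at B3LYP-D3(BJ)/def2-SVP in the gas phase turned out 5.0 kcal/mol too high.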